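I start from three bonds in `CC(C)[S@@:9]([S:1][CH2:2]C)=[O:3]>>C[CH:2]=[S:1].CC(C)[S:9][OH:3]`: H2-O3 has to form, H2-C2 has to break, and S1-S9 has to break. The step drawn here, read from left to right, is a syn elimination of a thiosulfinate over five centres, giving a thiocarbonyl compound and a sulfenic acid. I read the left side atom by atom. S9 carries O3, the isopropyl group and S1. S1 links S9 to C2. C2 holds H2, a second hydrogen and a methyl group. O3 and H2 start on different ends of that chain. So H2 has to pass from C2 to O3. I trace that loop: H2, C2, S1, S9, O3, then back to H2. Those five atoms form the ring of the transition state. Now the right side. C2-S1 rises to a double bond. S9-O3 drops to a single bond. S1 leaves with C2 in one molecule. S9 leaves with O3 and H2 in the other. That settles the bookkeeping, and I commit to it. Next I follow the path, and two conventions go down now. By bond order is meant the Wiberg bond order in the IAO basis, by charge the IAO charge. Unless something else is named, an energy here is an electronic energy at B3LYP-D3(BJ)/def2-SVP in the gas phase and a barrier is counted from the minimum at the reactant end of the path.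

I watch H2 between C2 and O3, with S1-S9 beside it: the point at 50% of the stretch of the path in which the bonds change has an electronic energy at B3LYP-D3(BJ)/def2-SVP in the gas phase of 15.2 kcal/mol above the minimum at the reactant end of the path, with 1.37 Å for H2-O3 (bond order 0.30), 1.23 Å for H2-C2 (0.60), 2.59 Å for S1-S9 (0.49). Where does the transition state lie? The transition state is reached at 54% of the stretch of the path in which the bonds change. How high is the climb to it? In the calculation it is a barrier that comes to 16.8 kcal/mol in electronic energy above the minimum at the reactant end of the path at B3LYP-D3(BJ)/def2-SVP in the gas phase. Beside it stands a barrier that comes to 27.7 kcal/mol in electronic energy above the minimum at the reactant end of the path at ωB97M-V/def2-TZVP//B3LYP-D3(BJ)/def2-SVP in the gas phase.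

Now the two bonds at H2. Do H2-C2 and H2-O3 change together or one after the other? Along the path H2-C2 and H2-O3 change together. At the transition state, which of those two has come further? H2-C2 and H2-O3 are about equally far along at the transition state. How far have the three drawn bonds come there? The three forming and breaking bonds have made 56% of their change in bond order at the transition state, on average: by that measure (under 40% early, over 60% late) it is central; where it lies on the way, in per cent of the stretch, is another measure.

I stay with the bonds on H2 and with S1-S9 once more: the point at 76% of the stretch of the path in which the bonds change has an electronic energy at B3LYP-D3(BJ)/def2-SVP in the gas phase of 12.2 kcal/mol above the minimum at the reactant end of the path, with 1.01 Å for H2-O3 (bond order 0.74), 1.77 Å for H2-C2 (0.12), 2.69 Å for S1-S9 (0.23). At 76% of that stretch the path is not yet at its end: the energy there lies 3.3 kcal/mol above the minimum at the product end of the path. The calculation gives a reaction energy of 8.9 kcal/mol in electronic energy between the minima at the two ends of the path at B3LYP-D3(BJ)/def2-SVP in the gas phase. Oxidised sulfur needs a larger basis than def2-SVP. On the same geometries the more reliable ωB97M-V/def2-TZVP gives this step a reaction energy of +17.2 kcal/mol.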